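`C1[C@H:4]([CH3:2])[C@@H:3]1[C:1]#[N:8]`

What has to be known before anything is said about this rearrangement? To begin with, which atoms take part. Six atoms form the ring in which the bonds change: H2, C2, C4, C3, C1 and N8. In the reactant `C1[C@H:4]([CH3:2])[C@@H:3]1[C:1]#[N:8]` the methyl carbon C2 carries H2 and sits on the ring carbon C4. C4 is bonded to C3 within a three-membered carbon ring, and C3 carries the cyano group made of C1 and N8. The product is `C([CH:4]=[CH2:2])[CH:3]=[C:1]=[NH:8]`.

Reading the two structures side by side gives the list of changes. N8-H2 forms. C2-H2 breaks. C4-C3 breaks, so the three-membered ring opens. C2-C4 rises to a double bond, C3-C1 rises to a double bond, and C1-N8 drops to a double bond. The hydrogen therefore travels from the methyl carbon to the nitrogen, and what was a nitrile becomes a chain of two cumulated double bonds ending in an N-H bond.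

The drawings leave several things open. Does the change pass through an intermediate? Where on the path does the transition state lie? How high is the climb? And how far has each of the three bonds that form or break come at a given place on the way?

A sceptic needs conventions before numbers. For the energies, unless something else is named, an energy here is an electronic energy at B3LYP-D3(BJ)/def2-SVP in the gas phase, and a barrier is counted from the minimum at the reactant end of the path. For the bonds, charges are IAO charges and bond orders are Wiberg bond orders in the IAO basis.

The question of an intermediate comes up at once, and the calculation gives a plain answer: the path runs in one stage.

Now the walk from the reactant end. At a place on the way up, three things deserve a look: how close H2 stands to N8, whether C2 still holds H2, and what remains of the ring bond. The calculation gives that at 25% of the stretch of the path in which the bonds change the electronic energy at B3LYP-D3(BJ)/def2-SVP in the gas phase is 26.3 kcal/mol above the minimum at the reactant end of the path, with N8-H2 at 1.88 Å (bond order 0.06), C2-H2 at 1.10 Å (0.88), C4-C3 at 1.87 Å (0.73).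

What to look at next is the place where each of these three bonds reaches its midpoint. For the new bond to nitrogen, N8-H2 is half changed at 63% of the stretch of the path in which the bonds change. For the bond of the methyl group, C2-H2 is half changed at 62% of that stretch, and for the ring bond, C4-C3 is half changed at 57% of that stretch.

Where is the top of the path? According to the calculation, the transition state comes at 64% of that stretch. As a verdict on its position, judged by how far the bond changes have come, the transition state is late.

How high is that top? The path's own level gives a barrier of 48.8 kcal/mol in electronic energy above the minimum at the reactant end of the path at B3LYP-D3(BJ)/def2-SVP in the gas phase. A single point on the same geometry gives a barrier of 55.5 kcal/mol in electronic energy above the minimum at the reactant end of the path at ωB97M-V/def2-TZVP//B3LYP-D3(BJ)/def2-SVP in the gas phase.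

One thing is still to be checked, near the product end: where H2 stands between its two partners, how wide C4 and C3 have parted, and what energy the molecule has there. The calculation gives that at 97% of the stretch of the path in which the bonds change the electronic energy at B3LYP-D3(BJ)/def2-SVP in the gas phase is 37.2 kcal/mol above the minimum at the reactant end of the path, with N8-H2 at 1.04 Å (bond order 0.83), C2-H2 at 2.18 Å (0.04), C4-C3 at 2.28 Å (0.06).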